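The reactant `C/[CH:4]=[CH:8]\[CH2:9][O:1]/[CH:6]=[CH:3]/C(=O)C(F)(F)F` is an ether. On one side of O1 stands the methylene carbon C9, which continues through C8 to C4, and C4 carries a methyl group. On the other side of O1 stands C6, which is doubly bonded to C3, and C3 carries a trifluoroacetyl group. In the product `C[C@H:4]([CH:8]=[CH2:9])[C@H:3](C(=O)C(F)(F)F)[CH:6]=[O:1]` the chain is joined differently. The bond C3-C4 forms. The bond O1-C9 breaks. C6-O1 rises to a double bond, so an aldehyde group appears at C6. C9-C8 rises to a double bond, so a vinyl group appears on C4. C3-C6 drops to a single bond, and C8-C4 drops to a single bond. The six reacting atoms form a ring of six atoms at the transition state, in the boat shape, with the s-trans arrangement.

The forecaster reasoned that the trifluoroacetyl group on C3 polarizes the neighbouring double bond and pulls electron density toward its carbonyl group. It reasoned that partial negative charge left on the oxygen side would be stabilized by conjugation with that group. The allyl part was expected to take on partial positive character at the carbon that bears the methyl group, and the methyl group should assist a cleavage of this kind. The forecaster concluded that the carbon-oxygen cleavage would run in front of the carbon-carbon closure. With the breaking bond advanced and the new bond still long, the forecaster judged that the transition state would be central. The forecaster pictured a single transition state without an intermediate-like plateau, so that the path would run in one stage. For the barrier, the forecaster argued that a boat should cost more than a chair, and that the s-trans acyl group would give no through-space assistance.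

Two conventions come before the numbers: by bond order is meant the Wiberg bond order in the IAO basis, and energies are given in electronic energy at B3LYP-D3(BJ)/def2-SVP in the gas phase, unless something else is named, and a barrier is counted from the minimum at the reactant end of the path. What there is to look at near the start of the stretch is the pair of bonds at the two ends of the ring: at 4% of the stretch of the path in which the bonds change the electronic energy at B3LYP-D3(BJ)/def2-SVP in the gas phase is 16.8 kcal/mol above the minimum at the reactant end of the path, with C3-C4 at 2.80 Å (bond order 0.02), O1-C9 at 1.58 Å (0.80). The next question is where the top of the path lies, and the transition state lies at 40% of the stretch of the path in which the bonds change. The location of that point: the blind forecast that the transition state would be central holds: judged by how far the bond changes have come, the transition state is central. At the top the calculation finds a barrier of 29.4 kcal/mol in electronic energy above the minimum at the reactant end of the path at B3LYP-D3(BJ)/def2-SVP in the gas phase. On the same geometries the second level yields a barrier of 36.1 kcal/mol in electronic energy above the minimum at the reactant end of the path at ωB97M-V/def2-TZVP//B3LYP-D3(BJ)/def2-SVP in the gas phase. For the height, the blind forecast of 27.0 kcal/mol for the barrier in electronic energy above the minimum at the reactant end of the path at B3LYP-D3(BJ)/def2-SVP in the gas phase was 2.4 kcal/mol too low. Beyond the top the same two bonds are the ones to watch, and at 76% of the stretch of the path in which the bonds change the electronic energy at B3LYP-D3(BJ)/def2-SVP in the gas phase is 19.8 kcal/mol above the minimum at the reactant end of the path, with C3-C4 at 2.01 Å (bond order 0.63), O1-C9 at 2.48 Å (0.05). Do the two bonds change jointly or one by one? The blind forecast that O1-C9 would change before C3-C4 along the path holds: along the path C3-C4 lags behind O1-C9. As to the form of the profile, the forecast that the path would run in one stage holds: the path has a single stage.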